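The question is how high the barrier of this step stands and how long the two changing bonds are at its transition state. The forecaster saw the structures, the bonds that change, the level and the medium, and it saw no number of the calculation. The reaction as drawn is `c1([c:3](ncc(C(=O)Nc2c(cc(cc2)Cl)Cl)c1)[O-:9])Cl.C[CH2:1][Br:2]>>C(Nc1ccc(cc1Cl)Cl)(c1cc([c:3](nc1)[O:9][CH2:1]C)Cl)=O.[Br-:2]`. The substrate is an anion: O9 carries the formal negative charge and is bonded to C3 of the ring, and the ring carbon next to C3 bears a chlorine. In the bromoethane, C1 carries Br2 and a methyl group. O9-C1 forms and C1-Br2 breaks. The drawing shows a halide displacement at carbon by an aryloxide.

The forecaster pictured a single backside displacement, with C1 inverting between the incoming oxygen and the departing bromine. It judged the oxygen a poor nucleophile. It reasoned that the charge would spread into the ring nitrogen and that the neighbouring chlorine and the amide would stabilise it further. The oxygen should then be much less basic than that of a simple alkoxide. The saddle point should therefore lie above the separated species in electronic energy. Joining two species into one should add a further cost in free energy. The forecaster reasoned that the step would be only moderately exergonic and that the transition state would be near central, perhaps slightly late. It expected C1-Br2 to be stretched beyond its normal length and O9-C1 to stand beyond its final length.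

Numbers mean gas-phase free energy (298 K, 1 atm, low modes after Grimme), counted from the separate molecules, unless noted. Both geometries and energies rest on OrbMol v2, a neural network potential. For the whole step the computation finds a 5.8 kcal/mol reaction energy between the separated, relaxed molecules of the two sides. At this level the step is endergonic, so the guess that it would be moderately exergonic did not hold. The climb itself appears as a barrier that comes to 20.6 kcal/mol. The blind guess of 17.0 kcal/mol for the barrier was 3.6 kcal/mol too low. The path was followed from a single initial conformer.

Now the bonds at the reacting centre. GFN2-xTB provided charges and Wiberg bond orders. The reacting atoms show O9-C1 with a bond order of 0.32 at the transition state, C1-Br2 with a bond order of 0.50 and C3-O9 with a bond order of 1.44. Between the two molecules, the substrate has given up charge at the saddle point and the bromoethane has taken up charge at the transition state.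

The bond that breaks offers two lengths, C1-Br2 measuring 1.98 Å in the path's first minimum and C1-Br2 measuring 2.52 Å at the saddle point. The forecast of 2.38 Å for C1-Br2 was 0.14 Å too short. On the forming side stand O9-C1 measuring 1.47 Å at the path's product end and O9-C1 measuring 2.00 Å at the saddle. The guess of 1.98 Å for O9-C1 ended up 0.02 Å too short. The potential mimics ωB97M-V/def2-TZVPD. In a polar solvent, which stabilises the halide ion, such an alkylation as a rule runs downhill; the uphill reaction energy holds for the gas phase.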